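A: The forecaster could see the two drawn structures, the list of bonds that change, the level and the medium. It saw no number of the calculation. The reactant is `[N:2]1=[CH:4][C@H:6]([CH3:1])[N:5]=[CH:7]1`, the product `[n:2]1[cH:4][cH:6][n:5]([CH3:1])[cH:7]1`.

B: What do the drawings themselves say?

A: In the reactant the methyl carbon C1 sits on C6, the one saturated carbon of a five-membered ring, and C6 is bonded to N5. In the product the methyl group stands on N5. C1-C6 breaks and C1-N5 forms. C1, C6 and N5 are the three reacting atoms, so they make a three-membered ring at the saddle point.

B: How did the forecaster reason toward a height?

A: The forecaster reasoned that a methyl group should migrate poorly next to hydrogen, because its carbon would have to keep one bonding orbital turned to both partners at once. It thought that the aromatic product and the lone pair on N5 would take something off the barrier. The barrier was expected to stay high all the same.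

B: And the geometry?

A: The forecaster pictured C1 bridging C6 and N5, partly bonded to both. It expected the breaking bond to be stretched, and it expected the forming bond to be the longer of the two. The forecaster judged that the transition state would be central.

B: Then the calculated picture, lengths to begin with.

A: For reference, the calculation gives C1-C6 at 1.53 Å in the reactant as the data set optimised it, and C1-N5 at 1.44 Å in the product as the data set optimised it. The saddle point shows C1-C6 at 1.93 Å and C1-N5 at 1.88 Å at the transition state.

B: What do the bond orders add?

A: A word on definitions: bond orders are Wiberg bond orders in the IAO basis and charges are IAO charges, at B3LYP-D3(BJ)/def2-SVP on the data set's geometries. The calculation gives C1-C6 with a bond order of 0.45 at the transition state and C1-N5 with a bond order of 0.47. On each bond's share: C1-C6 has made 55% of its change in bond order, and C1-N5 has made 46% of its change in bond order. On average the two forming and breaking bonds stand at 51% of their change in bond order.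

B: And the four bonds of the ring that are also on the list?

A: The calculation gives N5-C7 with a bond order of 1.38 and C6-C4 with a bond order of 1.37. Beside them stand C4-N2 with a bond order of 1.43 and N2-C7 with a bond order of 1.44.

B: Does the methyl carbon carry charge there?

A: The calculation puts -0.38 e on C1 in the reactant as the data set optimised it, and -0.26 e on C1 at the transition state.

B: Now the energies. What is the convention?

A: For the energies, what follows is enthalpy at ωB97X-D3/def2-TZVP in the gas phase wherever nothing else is named, with each barrier counted from the reactant as the data set optimised it. The saddle point and the energies at ωB97X-D3/def2-TZVP come from the data set of Grambow, Pattanaik and Green, which checked that the motion of the imaginary mode fits the bonds that change and reports no path followed down from the saddle point; ours, on the data set's geometries, are the bond orders, the charges and any energy named at B3LYP-D3(BJ)/def2-SVP. The data set lists this step in the opposite direction: the side told here as the reactant is the one that it lists as the product, and the barrier told here is counted from the data set's own energies of the saddle point and of that side.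

B: How high is the saddle point?

A: The calculation gives a 54.4 kcal/mol barrier in enthalpy at ωB97X-D3/def2-TZVP in the gas phase (above the reactant as the data set optimised it). For the step as a whole it gives a -12.2 kcal/mol reaction energy in enthalpy at ωB97X-D3/def2-TZVP in the gas phase (between the two sides as the data set optimised them). The way back has a reverse barrier of 66.6 kcal/mol in enthalpy at ωB97X-D3/def2-TZVP in the gas phase (above the product as the data set optimised it).

B: Then the verdicts, item by item. The barrier?

A: On the barrier: the blind forecast of 38.0 kcal/mol for the barrier in enthalpy at ωB97X-D3/def2-TZVP in the gas phase (above the reactant as the data set optimised it) came out 16.4 kcal/mol too low.

B: The breaking bond?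

A: On C1-C6: the blind forecast of 1.95 Å for C1-C6 at the transition state came out 0.02 Å too long, which counts as a hit.

B: The forming bond?

A: On C1-N5: the forecast of 2.10 Å for C1-N5 came out 0.22 Å too long.

B: And the position of the transition state?

A: On the position: the blind forecast that the transition state would be central holds: this is a central transition state.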